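The step as drawn is `C[C:2](C)=[C:3]=O.C[C:7]1=[CH:8]C1>>C[C:2]1(C)[C:3](=O)[C@@H:8]2C[C@:7]12C`. As drawn, from left to right, this step is a [2+2] cycloaddition of a ketene with an alkene to a cyclobutanone. Two methyl groups sit on C2 of the ketene `C[C:2](C)=[C:3]=O`, and C3, its other reacting atom, bears the oxygen. In the alkene `C[C:7]1=[CH:8]C1`, a methylcyclopropene, C7 carries a methyl group and C8 a hydrogen, and the double bond between these two atoms lies in the ring beside a methylene group. The product `C[C:2]1(C)[C:3](=O)[C@@H:8]2C[C@:7]12C` is a single molecule, a ketone in which a four-membered ring and a three-membered ring share one bond. Two bonds form: C2-C7 joins the dimethyl carbon to the methyl-bearing alkene carbon, and C3-C8 joins the carbonyl carbon to the alkene carbon that bears the hydrogen. C2-C3 drops to a single bond, and C8-C7 drops to a single bond. No bond breaks. C8-C7 is the bond that the two rings share, and C7 and C8 are the stereocentres drawn in the product. The geometries, the harmonic frequencies and the energies all come from one level, B3LYP-D3(BJ)/def2-SVP in the gas phase; the class is one in which two molecules become one; the two reaction energies told here are taken between the separate, relaxed molecules of the two sides, as the product side's energy less the reactant side's. For this step the calculation gives a reaction energy of -53.4 kcal/mol in electronic energy and of -48.8 kcal/mol with zero-point energy: its correction is +4.6 kcal/mol. The correction is a change in zero-point energy, the energy that every vibration keeps even at absolute zero: two molecules end as one, so free motion has turned into further vibrations, and the product side holds more zero-point energy. Class aside, over 22,029 computed steps in which two molecules become one, none larger than 28 non-hydrogen atoms, +4.5 kcal/mol is the median correction, and from +3.4 kcal/mol to +5.6 kcal/mol lie four in five; for a step whose class is not counted, that gives: electronic reaction energy plus 4.5 kcal/mol, margin 1.1 kcal/mol. That count is mostly of cycloadditions, though, and a whole class of any kind can lie outside its margin. The 85 steps counted for this class have their median correction at +4.1 kcal/mol, and four in five of the corrections lie between +3.5 kcal/mol and +5.0 kcal/mol; this step's own correction lies inside that range. To estimate the reaction energy with zero-point energy of a further step of this class, add 4.1 kcal/mol to its electronic reaction energy and allow 0.9 kcal/mol, that range's farthest reach from its median; the margins told here describe the correction's spread, not the reaction energy's accuracy. On this step, by the count of molecules alone, -53.4 kcal/mol plus 4.5 kcal/mol gives -48.9 kcal/mol, 0.1 kcal/mol from the computed -48.8 kcal/mol: inside the count's margin of 1.1 kcal/mol. By the class's median, -53.4 kcal/mol plus 4.1 kcal/mol, the estimate for this step is -49.3 kcal/mol: a gap of 0.5 kcal/mol to the computed -48.8 kcal/mol, inside the class's margin of 0.9 kcal/mol; here the coarser rule comes nearer.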